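`O=C1CC[N+:6](=[CH2:3])[N-:7]1.CS[C:4]#[CH:9]`

Two bonds have to be made, C3-C9 and N7-C4, while C3-N6 and C9-C4 each give up a bond, in the reaction as drawn: `O=C1CC[N+:6](=[CH2:3])[N-:7]1.CS[C:4]#[CH:9]>>CS[C:4]1=[CH:9][CH2:3][N:6]2CCC(=O)[N:7]21`.

As drawn, from left to right, this step is a 1,3-dipolar cycloaddition of an azomethine imine to an alkyne.

Take nothing on trust, and start with the atoms themselves. The first reactant, `[CH2:3]=[N+:6]1CCC(=O)[N-:7]1`, is a five-membered ring with two nitrogens side by side. N6 bears the formal positive charge and N7 the formal negative charge. N7 is bonded to the carbonyl carbon. C3 is a methylene end, double-bonded to N6 outside the ring. The second reactant, `[CH:9]#[C:4]SC`, is a terminal alkyne: C4 bears the methylthio group and C9 bears the hydrogen. So C3-C9 joins the methylene end to the terminal carbon, and N7-C4 joins the negatively charged nitrogen to the carbon that holds sulfur. In the product, `CS[C:4]1=[CH:9][CH2:3][N:6]2CCC(=O)[N:7]12`, two five-membered rings share the bond between the two nitrogens, and the formal charges are gone. C3-N6 drops to a single bond. C9-C4, triple in the alkyne, drops to a double bond.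

That much the drawing says. The rest has to come from the calculation. As a convention for all that comes next, energies are given in electronic energy at B3LYP-D3(BJ)/def2-SVP in the gas phase and a barrier is counted from the complex of the two partners, unless something else is named. For the bonds, charges are IAO charges and bond orders are Wiberg bond orders in the IAO basis.

How far apart are C3 and C9 near the start, and N7 and C4? At 2% of the stretch of the path in which the bonds change, the electronic energy at B3LYP-D3(BJ)/def2-SVP in the gas phase is 6.5 kcal/mol above the complex of the two partners, with C3-C9 at 2.58 Å (bond order 0.08), N7-C4 at 2.83 Å (0.04).

Where on the path does the transition state lie? The transition state comes at 27% of the stretch of the path in which the bonds change. How high is it? The calculation gives a barrier of 11.8 kcal/mol in electronic energy above the complex of the two partners at B3LYP-D3(BJ)/def2-SVP in the gas phase. Beside that stands a barrier of 16.4 kcal/mol in electronic energy above the complex of the two partners at ωB97M-V/def2-TZVP//B3LYP-D3(BJ)/def2-SVP in the gas phase.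

By bond order, how far have the forming bonds got at that point? The two forming bonds have made 25% of their change in bond order at the transition state, on average: by that measure (under 40% early, over 60% late) it is early; where it lies on the way, in per cent of the stretch, is another measure. Do C3-C9 and N7-C4 share that progress equally? C3-C9 is further along than N7-C4 at the transition state. Along the whole path, do the two bonds change together or one after the other? Along the path N7-C4 lags behind C3-C9. Where does each reach the midpoint of its change? C3-C9 reaches half of its change at 34% of the stretch of the path in which the bonds change, and N7-C4 reaches half of its change at 69% of that stretch. The path runs in one stage.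

On the far side of the transition state, what length has N7-C4 reached, and what of C3-C9? At 77% of the stretch of the path in which the bonds change, the electronic energy at B3LYP-D3(BJ)/def2-SVP in the gas phase is 16.9 kcal/mol below the complex of the two partners, with C3-C9 at 1.55 Å (bond order 0.96), N7-C4 at 1.94 Å (0.64). At 77% of that stretch the path is not yet at its end: the energy there lies 33.4 kcal/mol above the minimum at the product end of the path. For the step as drawn, the calculation finds a -50.3 kcal/mol reaction energy in electronic energy between the minima at the two ends of the path at B3LYP-D3(BJ)/def2-SVP in the gas phase.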